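`CC(=O)/[CH:6]=[CH:2]/[CH2:9][O:7][C:5](C)=[CH2:1]`

The ring of atoms where the bonds change, for my later self: at the transition state the reacting atoms form a ring of six, running C1, C5, O7, C9, C2, C6, and its shape is a boat, with the acetyl carbonyl s-cis to the reacting double bond beside it. The step as drawn, with labels on the reacting atoms: `CC(=O)/[CH:6]=[CH:2]/[CH2:9][O:7][C:5](C)=[CH2:1]>>CC(=O)[C@H:6]([CH2:1][C:5](C)=[O:7])[CH:2]=[CH2:9]`.

The reactant itself is an open chain with no ring at all. Walk along it from the methylene end. C1 is double-bonded to C5. C5 carries a methyl group and is bonded to O7. O7 is bonded to C9, a methylene carbon. C9 is bonded to C2, C2 is double-bonded to C6, and C6 carries the acetyl group, which stands outside the labelled atoms. That makes two carbon-carbon double bonds, C1-C5 and C2-C6, with O7 and C9 between them. C1 and C6 are the two ends of this stretch, and they share no bond in the reactant.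

Now read the product. C6 is bonded to C1, a methylene carbon now, and C1 is bonded to C5. C5 is a ketone carbon, with O7 as its carbonyl oxygen and its methyl group still on it. C2 and C9 make up a vinyl group on C6. The acetyl group has stayed on C6. O7 and C9 share no bond.

Bookkeeping, then. C1-C6 forms. O7-C9 breaks. C5-O7 rises to a double bond, and C9-C2 rises to a double bond. C1-C5 drops to a single bond, and C2-C6 drops to a single bond. Six bonds change in the same step. The product holds two ketone groups, with C6 and C1 between their carbonyl carbons. C6 carries four different groups in the product, and the product is drawn as one stereoisomer at that carbon.

No structure was relaxed in a solvent: each number there rests on single points at the gas-phase geometries and is set against the gas phase; energies are electronic, at B3LYP-D3(BJ)/def2-SVP, the barrier counted from the minimum at the reactant end of the path; 0.5 kcal/mol or less counts as about the same. For this step the calculation finds a barrier of 28.3 kcal/mol in the gas phase. In the conductor-like model acetonitrile lowers the barrier by 0.7 kcal/mol and toluene lowers it by 0.4 kcal/mol: the second counts as about the same as in the gas phase. In SMD acetonitrile lowers the barrier by 0.2 kcal/mol and toluene leaves it unchanged to the tenth of a kcal/mol: both count as about the same as in the gas phase. For each solvent the two continuum models, the conductor-like one and SMD, give barriers within 0.5 kcal/mol of each other. Charges are IAO charges. The labelled atoms as drawn are C1, C5, O7, C9, C2 and C6, and at them C1-C6 forms, O7-C9 breaks, C5-O7 and C9-C2 rise to double bonds, and C1-C5 and C2-C6 drop to single bonds. The labelled atoms bear 0.14 e more charge, whatever its sign, at the transition state than at the reactant end of the path. Take the 2,962 steps computed alike whose labelled atoms bear over 0.10 e more charge, signs aside, at the transition state: in every 100 of them acetonitrile in the conductor-like model lowers the barrier in 71, leaves it about the same in 20 and raises it in 9; this step is among the 71 with the lower barrier; in SMD acetonitrile leaves this step's barrier about the same.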